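`CC(C)(c1cccc(Cl)c1)[C:6]#[CH:3].C[S:7][OH:9]>>CC(C)(c1cccc(Cl)c1)[C:6](=[CH2:3])[S@@:7](C)=[O:9]`

`CC(C)(CC#N)[C:6]#[CH:3].C[S:7][OH:9]>>CC(C)(CC#N)[C:6](=[CH2:3])[S@:7](C)=[O:9]`

Each of the two reactions drawn here, read from left to right, is a syn addition of a sulfenic acid to an alkyne over five centres, giving the vinyl sulfoxide.

Both reactions share the partner `C[S:7][OH:9]`, a sulfenic acid in which S7 carries a methyl group and the hydroxyl oxygen O9, with H9 on O9. Both also share the reacting end of the alkyne: a terminal triple bond between C3 and C6, with a hydrogen on C3 and, on C6, a carbon that bears no hydrogen. That carbon carries two methyl groups in each alkyne. In the 3-chlorophenyl member and the cyanomethyl member alike, two bonds form, C3-H9 and C6-S7, and one breaks, O9-H9. The C3-C6 bond, triple in the alkyne, is drawn double in the product. O9 stays attached to S7 as the sulfoxide oxygen, and the S7-O9 bond, single in the sulfenic acid, is drawn double in the product.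

The one group that is changed is the remaining substituent on the carbon next to C6. In the 3-chlorophenyl member it is a benzene ring with a chlorine at the meta position relative to the point of attachment; in the cyanomethyl member it is a methylene group bearing a cyano group. This group stands on no atom that gains or loses a bond: the atom of the group attached to that carbon lies two bonds from C6 and three from C3. In each product C3 is a terminal methylene carbon, holding its original hydrogen and the former H9, and C6 bears S7 and the carbon with the two methyl groups and the changed group.

Gaps of 1.0 kcal/mol or less are left uncalled; one set of geometries, from B3LYP-D3(BJ)/def2-SVP, serves both levels; electronic energy and the gas phase apply to every barrier here; both members' barriers are counted from the separated molecules.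

The 3-chlorophenyl member's barrier stands at 3.2 kcal/mol and the cyanomethyl member's at 6.5 kcal/mol at B3LYP-D3(BJ)/def2-SVP: the 3-chlorophenyl member has the lower barrier, by 3.3 kcal/mol.

The 3-chlorophenyl member comes to a barrier of 9.5 kcal/mol at ωB97M-V/def2-TZVP, the cyanomethyl member to one of 13.0 kcal/mol; the gap is 3.5 kcal/mol, and the lower barrier is the 3-chlorophenyl member's.

The change from B3LYP-D3(BJ)/def2-SVP to ωB97M-V/def2-TZVP moves the 3-chlorophenyl member's barrier by +6.3 kcal/mol and the cyanomethyl member's by +6.5 kcal/mol; the gap between the two, counted as the cyanomethyl member's barrier less the 3-chlorophenyl member's, changes from +3.3 kcal/mol to +3.5 kcal/mol, by 0.2 kcal/mol.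

Taking the counted pairs of the class together, 274 pairs of 197 reactions, a barrier's move has a median size of 6.2 kcal/mol, a gap's move one of 0.3 kcal/mol, and eight of ten gaps move by no more than 0.8 kcal/mol; counted over the 119 pairs whose gap is called at B3LYP-D3(BJ)/def2-SVP: the same order at ωB97M-V/def2-TZVP in 107, the other order in none, too close to call in 12; this pair is one of those counted.

If a further pair of this class is in question, the estimate of the gap at ωB97M-V/def2-TZVP is the gap at B3LYP-D3(BJ)/def2-SVP, to within 0.8 kcal/mol in eight cases of ten; a single barrier is another matter: its median move, 6.2 kcal/mol, is at least twice the gap's, 0.3 kcal/mol; these numbers are on the change of level alone, not on how true either level is.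

For this pair the gap's move is 0.2 kcal/mol: within the 0.8 kcal/mol that covers eight cases of ten; the 3-chlorophenyl member has the lower barrier at B3LYP-D3(BJ)/def2-SVP and at ωB97M-V/def2-TZVP alike: the order holds.

How often such an estimate holds was counted on some computed cases of the class; for further cases it may hold less often.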